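The bonds to be made and broken can be read by atom label from the drawing `C[C:8]#[N+:4][CH2-:6].C/[CH:7]=[N:2]/C>>C[C:8]1=[N:4][CH2:6][N:2](C)[C@H:7]1C`: C8-C7 and C6-N2 are made, and none is drawn as broken. The step drawn here, read from left to right, is a 1,3-dipolar cycloaddition of a nitrile ylide to an imine. The nitrile ylide `C[C:8]#[N+:4][CH2-:6]` offers a chain of three atoms: C8, which carries a methyl group and a triple bond to N4; N4, with a formal positive charge; and C6, a methylene end with a formal negative charge. In the imine `C/[CH:7]=[N:2]/C`, C7 carries a methyl group and a hydrogen, and N2 carries a methyl group. C8 bonds to C7, C6 bonds to N2, and C7-N2 drops to a single bond. The product `C[C:8]1=[N:4][CH2:6][N:2](C)[C@H:7]1C` has a new five-membered ring with no formal charges. C7 is now a stereocentre, N2 is an amine nitrogen, and C8 bears the ring's only double bond, which runs to N4. Both barriers count from the separated molecules, at B3LYP-D3(BJ)/def2-SVP, with geometries and harmonic frequencies of that level, as ideal gases at 298.15 K and 1 atm each; in this class two molecules meet at the saddle point. A free energy of activation holds more than the electronic barrier: the changes in zero-point energy and thermal enthalpy, and the entropy change times minus the temperature. This step's barrier goes from 4.7 kcal/mol in electronic energy to 18.1 kcal/mol in free energy: by +13.4 kcal/mol. Taken alone the entropy term amounts to +12.5 kcal/mol; joining two freely moving molecules into one unit at the saddle point trades translation and rotation for vibration. +13.4 kcal/mol is the median correction over 30 of the class's steps, and +12.9 kcal/mol to +14.8 kcal/mol holds four in five of them; the step told here lies inside that range. An estimate for a further step of the class: its electronic barrier and 13.4 kcal/mol on top, give or take 1.4 kcal/mol; at least four counted steps in five bear that out. Here: 4.7 kcal/mol plus 13.4 kcal/mol makes 18.1 kcal/mol, against 18.1 kcal/mol computed: 0.0 kcal/mol apart, inside the margin.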